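I start with the drawing of `[CH2:1]=[CH:7][O:2][CH2:5]/[CH:4]=[CH:6]/Cc1ccccc1`. One end of the chain is a vinyl group. C1 is its methylene end, and C7 carries O2. O2 is joined to C5, a methylene carbon. C5 is joined to C4, and C4 and C6 share a trans double bond. C6 carries the benzyl group. C1 carries no substituent at all, and the benzyl group is the only group on the six reacting atoms apart from hydrogen.

Now the bonds. C1-C6 forms. O2-C5 breaks. C7-O2 rises to a double bond, and C5-C4 rises to a double bond. C1-C7 drops to a single bond, and C4-C6 drops to a single bond. I write the whole change down: `c1ccc(C/[CH:6]=[CH:4]/[CH2:5][O:2][CH:7]=[CH2:1])cc1>>c1ccc(C[C@H:6]([CH2:1][CH:7]=[O:2])[CH:4]=[CH2:5])cc1`. The product is an aldehyde, `[CH2:5]=[CH:4][C@@H:6]([CH2:1][CH:7]=[O:2])Cc1ccccc1`, with a vinyl group and the benzyl group both on C6.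

The bonds give me no fork. Both paths make and break the same ones. The fork lies in the shape. The reacting atoms C1, C7, O2, C5, C4 and C6 form a ring of six atoms at the transition state. That ring is a chair on one path and a boat on the other.

What should the structures alone say? The forecaster reasoned that a chair would keep the two fragments staggered. It reasoned that a boat would force them to eclipse. It thought that C7 and C4 would then come face to face. The forecaster thought that the benzyl group on C6 could sit equatorially in the chair. It expected that the same group would eclipse or hang awkwardly in the boat. The forecaster argued that no ring or tether would pin the system in a boat. The forecaster expected that the chair path would have the lower barrier. It also guessed a definite size for the gap between the two.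

Barriers are counted from the reactant at its lowest located minimum; unless something else is named they are given in electronic energy, in the gas phase, at ωB97M-V/def2-TZVP//B3LYP-D3(BJ)/def2-SVP. Concerning the order of the two paths, the blind forecast that the chair path would have the lower barrier holds: the barrier in electronic energy above the reactant at its lowest located minimum at ωB97M-V/def2-TZVP//B3LYP-D3(BJ)/def2-SVP in the gas phase on the boat path, 38.1 kcal/mol, is higher than that on the chair path, 33.1 kcal/mol. The blind forecast of 5.0 kcal/mol for the gap by which the chair path would lie below the other, both barriers taken in electronic energy above the reactant at its lowest located minimum at ωB97M-V/def2-TZVP//B3LYP-D3(BJ)/def2-SVP in the gas phase, came out exactly right, which counts as a hit.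

I put that down as the gap itself: the barrier in electronic energy above the reactant at its lowest located minimum at ωB97M-V/def2-TZVP//B3LYP-D3(BJ)/def2-SVP in the gas phase of the chair path lies 5.0 kcal/mol below that of the boat path. The chair path is favoured over the boat path, of the paths computed. Both paths end at one product. The reaction energy in electronic energy between the separate, relaxed molecules of the two sides at ωB97M-V/def2-TZVP//B3LYP-D3(BJ)/def2-SVP in the gas phase on the boat path, -16.0 kcal/mol, and that on the chair path, -16.0 kcal/mol, are about the same.

Next I look inside the two transition states. The bond orders are of Wiberg's kind, in the IAO basis and the charges are IAO charges, at B3LYP-D3(BJ)/def2-SVP. The transition state is central in both paths. How do the two bonds share the work on the chair path? At the chair transition state, C1-C6 is less advanced than O2-C5. I ask the same of the boat path. At the boat transition state, C1-C6 is less advanced than O2-C5. I put one number on that balance for each shape. The synchronicity at the boat transition state, 0.65, is smaller than that at the chair transition state, 0.72. The two paths are about the same in the mean share of their change in bond order that the two forming and breaking bonds have made, the charge on O2, the charge on C5 and the charge on C6, all at the transition state.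

What differs beyond that? I go to the vinyl end, the atom that takes the new bond. The charge on C1 at the chair transition state, -0.32 e, is more positive than that at the boat transition state, -0.35 e.

One pair of barriers remains. The barrier in electronic energy above the reactant at its lowest located minimum at B3LYP-D3(BJ)/def2-SVP in the gas phase on the chair path, 27.8 kcal/mol, is lower than that on the boat path, 31.6 kcal/mol.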